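Reading off `Fc1cccc([C:5]2=[CH:2][C@@H:4]3O[C@H:8]2[CH:1]=[CH:6]3)c1>>Fc1cccc(-[c:5]2[cH:2][cH:4]o[cH:8]2)c1.[CH:6]#[CH:1]` as drawn: the one substituent on the reacting carbons is a fluorophenyl group on C5, with its fluorine meta to the bond that links the ring to C5, and every other reacting carbon carries a hydrogen.

The step drawn here, read from left to right, is a retro-Diels-Alder loss of an alkyne from a 7-oxanorbornadiene to a furan.

Now the reactant, `Fc1cccc([C:5]2=[CH:2][C@H:4]3[CH:6]=[CH:1][C@@H:8]2O3)c1`, atom by atom. C4 and C8 are the bridgeheads. Each holds one hydrogen and the bridging oxygen, and that oxygen is bonded to these two carbons alone. Two carbon bridges run between C4 and C8. One is made of C2 and C5, joined by a double bond; the other is made of C6 and C1, also joined by a double bond. The C1-C6 bridge is bare: C1 and C6 each bear a single hydrogen. The C2-C5 bridge carries the aryl group at C5, so C5 has no hydrogen, while C2 has one. Seen from the bridgeheads, the two ends differ: C8 is bonded to the aryl-bearing C5, and C4 is bonded to C2, which holds a hydrogen. So C4 and C8 are not equivalent as drawn, and neither are C4-C6 and C8-C1.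

Which bonds change? C4-C6 breaks and C8-C1 breaks. These are the two single bonds that tie the bare bridge to the bridgeheads, so the C1-C6 unit leaves as the alkyne `[CH:6]#[CH:1]`. No bond forms between atoms that were unconnected. The rest is a shift of bond order. C1-C6 goes from a double bond to a triple bond. C4-C2 rises to a double bond, C5-C8 rises to a double bond, and C2-C5 drops to a single bond. The oxygen keeps its bonds to C4 and C8, and the aryl group stays on C5. What remains is a five-membered ring of four carbons and the oxygen, the furan `Fc1cccc(-c2ccoc2)c1`.

How far have C4-C6 and C8-C1 come at the saddle point?

At B3LYP-D3(BJ)/def2-SVP in the gas phase: electronic energies, counted from the minimum at the reactant end of the path; a bond's progress is the share made of its change in Wiberg bond order between the path's two ends. 36.9 kcal/mol up to the saddle point, +11.6 kcal/mol from end to end of the path. At the saddle point C4-C6 measures 2.23 Å (bond order 0.36) and C8-C1 measures 2.10 Å (bond order 0.42). On the mean the two breaking bonds have come 60% of their way at the saddle point; the 90 steps of its class computed alike show a median of 60%, eight of ten between 59% and 62%: this step lies at that median. Cut in two at their median reaction energy, +11.2 kcal/mol, these steps stand so: the less uphill half has its saddle points at a median of 60%, the other half at 61%: within a point of each other: in this class the two halves do not part; this step is of the more uphill half. Over 87 classes computed alike the classes' saddle points lie at a median of 27% in the most downhill third of the classes, by their median reaction energies (-107.9 kcal/mol to -31.5 kcal/mol), of 39% in the middle third and of 51% in the third at the uphill end (-9.5 kcal/mol to +39.7 kcal/mol); this step's class, at +11.2 kcal/mol, stands in the last third; for related steps textbooks know this direction, the more downhill the earlier the saddle point, as the Hammond postulate. Eight of ten or more of the steps of this step's class keep within 2 points of its median; allow for as much on a next step of the class.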